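The bond to be made in `CO[C-:3]([CH:7]=[CH2:1])[N+:6]#[C:9]C>>CO[C:3]1=[CH:7][CH2:1][C:9](C)=[N:6]1` is C9-C1, a link between the two ends of a chain; every other change in the drawing is one of bond order, and all links of the chain stay in place. The step drawn here, read from left to right, is a 1,5-electrocyclisation of a C-vinyl nitrile ylide. The reacting atoms of the reactant form an open chain of five, linked in the order C1, C7, C3, N6, C9. C1 is a methylene end that carries two hydrogens and is doubly bonded to C7, which carries one hydrogen. C3 bears the formal negative charge and a methoxy group, and it holds C7 on one side and N6 on the other. N6 bears the formal positive charge and is triply bonded to C9, and C9 carries a methyl group. The free ends of the chain are thus C1 and C9. C9-C1 forms and closes a five-membered ring, the new feature of the neutral product. In that ring C7-C1 drops to a single bond, leaving C1 a methylene between C7 and C9, and C3-C7 rises to a double bond, with C7 bearing its one hydrogen. The triple bond at N6 appears as a double bond from N6 to C9. C3 and N6 are joined by a single bond as drawn on both sides of the arrow. The substituents at the reacting atoms are the methoxy group on C3 and the methyl group on C9, and both stand outside the new ring. Electronic energies in the gas phase, barriers from the reactant at its lowest located minimum; both levels on geometries from B3LYP-D3(BJ)/def2-SVP. From B3LYP-D3(BJ)/def2-SVP to B3LYP-D3(BJ)/def2-TZVP this step's barrier goes from 10.1 kcal/mol to 9.6 kcal/mol: by -0.5 kcal/mol. Of its class 39 steps are computed alike: for them that move has a median of -0.7 kcal/mol, and eight of ten lie between -1.1 kcal/mol and -0.5 kcal/mol: this step lies at the upper edge of that span. The barrier at B3LYP-D3(BJ)/def2-SVP with the class's median added came within 0.4 kcal/mol of the barrier at B3LYP-D3(BJ)/def2-TZVP in eight of ten or more of these steps: allow for as much on a next step of the class. This step's own sum, 9.4 kcal/mol, misses its barrier at B3LYP-D3(BJ)/def2-TZVP by 0.2 kcal/mol: within the allowance; taken as it is, the barrier at B3LYP-D3(BJ)/def2-SVP misses that at B3LYP-D3(BJ)/def2-TZVP by 0.5 kcal/mol; this step is itself among the 39 steps counted.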